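`[H]/N=C(/C)N(C)[C:2](=C)[N+:9]#[C-:4]`

Start at C2: a methylene end sits on it by a double bond, an amidine nitrogen that also bears a methyl group sits on it by a single bond, and N9 of the isocyano group is its third neighbour. N9 carries the positive formal charge, and C4, the terminal carbon, carries the negative one. The step as drawn: `[H]/N=C(/C)N(C)[C:2](=C)[N+:9]#[C-:4]>>[H]/N=C(/C)N(C)[C:2](=C)[C:4]#[N:9]`. The class of this step gathers steps that start from one molecule, drawn from a public data set and recomputed alike, in each of which, as here, a carbon-carbon bond forms and a carbon-nitrogen bond breaks. Membership goes by the changing bonds and by which of them share an atom, not by what else the molecule bears; the largest member has 10 non-hydrogen atoms. The reactant is an isocyanide on a vinyl carbon, and the product is an isomer of it. Note for later: the amidine part runs from the nitrogen on C2, which has three carbon neighbours, to a carbon that bears a methyl group and a double bond to a nitrogen with one hydrogen. In the reactant, C4 has a single neighbour, N9, joined to it by a triple bond, so C2 and C4 share N9 as a neighbour. The change is a swap of attachment at C2: C2-N9 breaks and C2-C4 forms. The new bond gives the product a cyano group on C2, with C4 now bonded to C2 and N9 now the terminal atom, and both formal charges are gone. Geometries from B3LYP-D3(BJ)/def2-SVP; on them electronic energies in the gas phase, barriers from the minimum at the reactant end of the path. The barrier of this step: 33.4 kcal/mol at M06-2X/def2-TZVP; 32.4 kcal/mol at ωB97M-V/def2-TZVP; the move, -1.0 kcal/mol. For that change the class's median is -0.4 kcal/mol over 155 steps computed alike; eight of ten lie between -1.3 kcal/mol and +1.2 kcal/mol; this step lies inside that span. A small median move, -0.4 kcal/mol: the allowance is what to mind; what carries over to a next step computed alike is the barrier at M06-2X/def2-TZVP plus the class's median, with an allowance of 1.6 kcal/mol, as an estimate of the barrier at ωB97M-V/def2-TZVP: the sum lay that near in eight of ten or more of the steps counted. This step's own barriers, 33.4 kcal/mol at M06-2X/def2-TZVP and 32.4 kcal/mol at ωB97M-V/def2-TZVP, differ by 1.0 kcal/mol; the class's median added gives a sum of 33.0 kcal/mol, 0.6 kcal/mol away: within the allowance. The 155 steps counted include this step.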